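Which bonds have to be made and broken in `C[C:1](=[O:3])[C@H:8](c1cccnc1)[SiH:5](C)C>>C/[C:1]([O:3][SiH:5](C)C)=[CH:8]\c1cccnc1`? Si5-O3 is the bond that forms, and Si5-C8 is the bond that breaks. Two further changes lie in the chain that joins O3 and C8: C8-C1 rises to a double bond, and C1-O3 drops to a single bond. As drawn, from left to right, this step is a 1,3-shift of a silyl group from carbon to oxygen.

What is the molecule on the left? It is `C[C:1](=[O:3])[C@H:8](c1cccnc1)[SiH:5](C)C`, a ketone. C1 is its carbonyl carbon: it is doubly bonded to O3 and carries a methyl group and C8. C8 is a stereocentre, and its four different substituents are C1, Si5, a hydrogen and a pyridine ring.

What does the silicon carry? Si5 holds C8, one hydrogen and two methyl groups, so the group that moves is a dimethylsilyl group. Its hydrogen and its two methyl groups stay on Si5 from one end of the step to the other.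

What is the ring? It is a six-membered ring of five carbons and one nitrogen. It is attached through a ring carbon that has one further ring carbon between itself and the nitrogen. The ring stands directly on C8, next to the carbonyl carbon C1, and none of its atoms belongs to a bond that changes here.

What stands on the right? It is `C/[C:1](=[CH:8]\c1cccnc1)[O:3][SiH:5](C)C`, a silyl enol ether. O3 now links C1 to Si5. C1 carries the methyl group, O3 and its double bond to C8. C8 carries the double bond, its hydrogen and the pyridine ring, and it has stopped being a stereocentre.

Which atoms does the silyl group cross? On the left Si5 stands on C8, and on the right it stands on O3. C8 and O3 are both attached to C1, so the path of Si5 spans the three-atom chain of C8, C1 and O3.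

How far have Si5-O3 and Si5-C8 come at the saddle point, and where does that place this step among its like?

At B3LYP-D3(BJ)/def2-SVP in the gas phase: electronic energies, counted from the minimum at the reactant end of the path; a bond's progress is the share made of its change in Wiberg bond order between the path's two ends. 28.4 kcal/mol up to the saddle point, -8.6 kcal/mol from end to end of the path. The saddle point in numbers: Si5-O3 1.99 Å (bond order 0.41) and Si5-C8 2.26 Å (bond order 0.38). The 56 steps of its class, computed alike, have a median of 54% for how far the two forming and breaking bonds have come at the saddle point, and eight of ten lie between 52% and 55%; here it is 52% on the mean: this step lies at the lower edge of that span, within a point of its end. These steps split at their median reaction energy, -7.7 kcal/mol: the more downhill half has its saddle points at a median of 54%, the other half at 54%: within a point of each other: in this class the two halves do not part; this step is of the more downhill half. Its class beside two others computed alike, in the order of their median reaction energies; each gives that median and the median of how far the bonds have come at the saddle points: an intramolecular Diels-Alder reaction, 333 steps: -36.3 kcal/mol, 35%; this step's class, 56 steps: -7.7 kcal/mol, 54%; a [2+2] cycloreversion of a beta-lactam to an alkene and an isocyanate, 35 steps: +13.6 kcal/mol, 66%. A next step of this step's class has 2 points to allow for around the class's median: eight of ten or more of its steps keep within that.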